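In `Fc1ccc([N:7]=[N+:9]=[N-:6])cc1.CCO[C:1](C)=[CH2:5]>>CCO[C@:1]1(C)[N:7](c2ccc(F)cc2)[N:9]=[N:6][CH2:5]1`, N7 of the azide carries the aryl ring with its para fluorine, N9 stands in the middle of the chain and N6 is the open end, while C1 of the alkene carries an ethoxy group and a methyl group and C5 is a plain methylene end. Two bonds form, N7-C1 and N6-C5, and they close a five-membered ring in the product. C1-C5 drops to a single bond, and so does N7-N9. The step drawn here, read from left to right, is a 1,3-dipolar cycloaddition of an azide to an alkene.

The forecaster reasoned that the ethoxy group on C1 pushed density onto C5. It reasoned that the fluorine lowered the azide's accepting orbital, which should help the match. The forecaster reasoned that bending the linear azide and twisting the aryl ring would cost energy. The forecaster judged that the methyl and ethoxy groups on C1 would add to that cost. On the energy of the whole step, the forecaster reasoned that swapping one carbon-carbon pi bond and one nitrogen-nitrogen pi bond for two sigma bonds would be favorable. It thought that the azide's stabilization and the ethoxy group's conjugation with the alkene would be lost. The forecaster concluded that the step should be exothermic.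

The setting, unless another is named: electronic energy, ωB97M-V/def2-TZVP//B3LYP-D3(BJ)/def2-SVP, the gas phase, with a barrier measured from the separated molecules. The saddle point of the ring closure lies at a 20.7 kcal/mol barrier above the separated molecules, in electronic energy at ωB97M-V/def2-TZVP//B3LYP-D3(BJ)/def2-SVP in the gas phase. The blind forecast of 17.0 kcal/mol for the barrier in electronic energy above the separated molecules at ωB97M-V/def2-TZVP//B3LYP-D3(BJ)/def2-SVP in the gas phase proved 3.7 kcal/mol too low.

A second count gives the same saddle point a 23.6 kcal/mol barrier above the complex of the two partners, in electronic energy at ωB97M-V/def2-TZVP//B3LYP-D3(BJ)/def2-SVP in the gas phase. The two zeros can also be compared at the level that supplied the geometries. Counted from the complex of the two partners the barrier in electronic energy at B3LYP-D3(BJ)/def2-SVP in the gas phase is 5.3 kcal/mol higher than counted from the separated molecules. The depth of the complex is no sharp number here: in a double-zeta basis close partners borrow each other's basis functions, and that lowers both the complex and the transition state by a few kcal/mol against the separated molecules.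

The next thing to vary is the energy method, with the structures kept fixed. The barrier in electronic energy above the separated molecules in the gas phase, always with the saddle point and the minima on both sides as optimised at B3LYP-D3(BJ)/def2-SVP, comes to 12.8 kcal/mol at B3LYP-D3(BJ)/def2-SVP, 16.7 kcal/mol at M06-2X/6-31G(d), 21.9 kcal/mol at ωB97X-D/def2-TZVP and 20.7 kcal/mol at ωB97M-V/def2-TZVP. As for the shifts, in electronic energy in the gas phase, the change from B3LYP-D3(BJ)/def2-SVP to M06-2X/6-31G(d)//B3LYP-D3(BJ)/def2-SVP raises the barrier, counted from the separated molecules, by 3.9 kcal/mol, and in electronic energy in the gas phase, the change from B3LYP-D3(BJ)/def2-SVP to ωB97X-D/def2-TZVP//B3LYP-D3(BJ)/def2-SVP raises the barrier, counted from the separated molecules, by 9.1 kcal/mol.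

Beyond the saddle point lies the closed ring. The path ends with a reaction energy of -25.5 kcal/mol between the minima at the two ends of the path, in electronic energy at ωB97M-V/def2-TZVP//B3LYP-D3(BJ)/def2-SVP in the gas phase. The geometry level returns a reaction energy of -20.3 kcal/mol between the minima at the two ends of the path, in electronic energy at B3LYP-D3(BJ)/def2-SVP in the gas phase. The calculation adds a reaction energy of -30.6 kcal/mol between the separate, relaxed molecules of the two sides, in electronic energy at ωB97M-V/def2-TZVP//B3LYP-D3(BJ)/def2-SVP in the gas phase. The blind forecast of -31.0 kcal/mol for the reaction energy in electronic energy between the separate, relaxed molecules of the two sides at ωB97M-V/def2-TZVP//B3LYP-D3(BJ)/def2-SVP in the gas phase proved 0.4 kcal/mol too low, which counts as a hit.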